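How far have the two new bonds come by the time this step reaches its saddle point? I start from the drawing: `c1ccc([C:6]#[N+:9][CH2-:5])cc1.COC[N:3]=[CH2:4]>>COC[N:3]1[CH2:5][N:9]=[C:6](c2ccccc2)[CH2:4]1`. The step drawn here, read from left to right, is a 1,3-dipolar cycloaddition of a nitrile ylide to an imine. Partner A is `[CH2-:5][N+:9]#[C:6]c1ccccc1`, which bears C5, C6 and N9, and partner B is `[CH2:4]=[N:3]COC`, which bears N3 and C4.

I read the atoms. C5 is a methylene end with a formal negative charge. N9 carries the formal positive charge and links C5 to C6. C6 bears the phenyl ring. In partner B, N3 is double-bonded to C4 and bears the methoxymethyl group, while C4 is a methylene end.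

Two bonds must form: C6-C4 and C5-N3. The ends of partner A join the ends of partner B, so a ring of five atoms closes. C4-N3 drops to a single bond, and C6-N9 drops from a triple to a double bond. C5-N9 is drawn single on both sides.

Three questions are open. How long are the new bonds at the saddle point? How far has each come in bond order? Which partner gives electrons?

I take the lengths now. The optimised structure has lengths of 2.28 Å for C6-C4 and 2.51 Å for C5-N3 at the transition state. The path ends with a C6-C4 distance of 1.52 Å at the product end of the path and a C5-N3 distance of 1.47 Å. Distance is one measure, and bond order is the other one I want. By bond order is meant the Wiberg bond order in the IAO basis, by charge the IAO charge, at B3LYP-D3(BJ)/def2-SVP. The forming bonds show a bond order of 0.30 for C6-C4 at the transition state and a bond order of 0.19 for C5-N3. The bonds already present in the reactants show a bond order of 1.68 for C4-N3 and a bond order of 1.54 for C5-N9. On average the two forming bonds stand at 24% of their change in bond order. This is an early transition state.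

What motion carries the structure across the saddle? The structure has a single imaginary frequency of 234i cm-1. Of the stretching of the two forming bonds in the imaginary mode, C6-C4 makes up 40%, and of the stretching of the two forming bonds in the imaginary mode, C5-N3 makes up 60%.

Which way does charge run? Partner A has given up 0.19 e of charge at the transition state, and partner B has taken up 0.19 e of charge at the transition state. The frontier orbitals offer two pairings, so I compare them. The gap from the HOMO of partner B to the LUMO of partner A at B3LYP-D3(BJ)/def2-SVP, 5.4 eV, is larger than the gap from the HOMO of partner A to the LUMO of partner B at B3LYP-D3(BJ)/def2-SVP, 4.8 eV.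

Now the height. What follows is free energy (harmonic, 1 atm) at ωB97M-V/def2-TZVP on geometries from B3LYP-D3(BJ)/def2-SVP in the gas phase, with each barrier counted from the separated molecules, wherever nothing else is named. The climb comes out as a 17.1 kcal/mol barrier in free energy (harmonic, 1 atm) above the separated molecules at ωB97M-V/def2-TZVP//B3LYP-D3(BJ)/def2-SVP in the gas phase.

What does it cost, in electronic energy, to bend each partner into shape? The electronic distortion energy of partner B at B3LYP-D3(BJ)/def2-SVP in the gas phase, 6.9 kcal/mol, is smaller than that of partner A, 9.0 kcal/mol. Then comes an electronic interaction energy of -14.3 kcal/mol between the two distorted partners at the transition state at B3LYP-D3(BJ)/def2-SVP in the gas phase.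

Where does the step end? The calculation closes it with a reaction energy of -52.1 kcal/mol in free energy (harmonic, 1 atm) between the separate, relaxed molecules of the two sides at ωB97M-V/def2-TZVP//B3LYP-D3(BJ)/def2-SVP in the gas phase.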